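Which bonds does the step `CC/[N:8]=[N+:5](\C)[N-:2]C(C)=O.[CH:9]#[CH:7]>>CC[N:8]1[N:5](C)[N:2](C(C)=O)[CH:7]=[CH:9]1` make and change, and what barrier does it have? The step drawn here, read from left to right, is a 1,3-dipolar cycloaddition of an azimine to an alkyne.

Two bonds have to be made: N8-C9 and N2-C7. No bond is broken outright. N8-N5, a double bond in the azimine, drops to a single bond, and C9-C7, a triple bond in the alkyne, stands as a double bond in the product.

The azimine is an open chain of three nitrogens, N8, N5 and N2, in that order. N8 is one end of the chain; it carries an ethyl group. N5, the middle atom, carries a methyl group and a formal positive charge. N2, the other end, carries an acetyl group and a formal negative charge, and it is joined to N5 by a bond drawn single on both sides of the reaction. The molecule as a whole is neutral. The acetyl group is attached through its carbonyl carbon, which also bears a methyl group and the oxygen. Neither end nitrogen carries a hydrogen.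

The alkyne is ethyne: C9 and C7 each bear one hydrogen and nothing else, and the two carbons are told apart by their labels alone, C9 being the one bonded to N8 in the product and C7 the one bonded to N2.

The new bonds close a five-membered ring of N8, N5, N2, C7 and C9, with C7 and C9 joined by its one double bond. Each ring nitrogen is now neutral, and each ring carbon keeps its hydrogen.

Electronic energies in the gas phase, barriers from the separated molecules; both levels on geometries from B3LYP-D3(BJ)/def2-SVP. Between B3LYP/def2-SVP and B3LYP-D3(BJ)/def2-SVP this step's barrier moves by -6.7 kcal/mol: from 15.0 kcal/mol to 8.3 kcal/mol. Its class, 255 steps computed alike, has a median of -8.8 kcal/mol for that change, with eight of ten from -10.2 kcal/mol to -7.4 kcal/mol: this step lies over the upper end of that span. The barrier at B3LYP/def2-SVP with the class's median added came within 1.4 kcal/mol of the barrier at B3LYP-D3(BJ)/def2-SVP in eight of ten or more of these steps: allow for as much on a next step of the class. Held against this step: the sum, 6.2 kcal/mol, lies 2.1 kcal/mol from the barrier at B3LYP-D3(BJ)/def2-SVP, 8.3 kcal/mol: outside the allowance.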